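Look at the reaction as drawn, `C/[N:7]=[CH:4]/[C:6](C1CCC1)=[C:8](/C)[CH3:2]>>C[NH:7]/[CH:4]=[C:6](/C1CCC1)[C:8](C)=[CH2:2]`, and read off what sits at each reacting atom. N7 carries a methyl group, C4 carries one hydrogen, C6 carries a cyclobutyl group, and C8 carries two methyl groups, one of which is C2 with H2 among its three hydrogens.

As drawn, from left to right, this step is a [1,5] sigmatropic shift of hydrogen from a methyl group, cis to the imine carbon and facing the lone pair of nitrogen, to the nitrogen of a 1-azadiene, giving a dienamine.

What do you have on the left? A molecule with two double bonds, one between N7 and C4 and one between C6 and C8, and a single bond from C4 to C6 between them. What do you have on the right? The dienamine, in which N7 holds a hydrogen, the former H2, and C2 has become a methylene end.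

Which bonds involve the hydrogen? H2-N7 is the new bond on the product side, and H2-C2 is gone. Between the carbon that loses H2 and the nitrogen that gains it you can count three atoms: C8, C6 and C4. And what of the bonds along that chain? C2-C8 rises to a double bond, and C6-C4 rises to a double bond. C8-C6 drops to a single bond, and C4-N7 drops to a single bond.

A reaction energy here is the product side's energy less the reactant side's, taken between the reactant and the product, each at its lowest located minimum; in this class one molecule becomes another; geometries, harmonic frequencies and energies are all computed at B3LYP-D3(BJ)/def2-SVP in the gas phase; 298.15 K, every species an ideal gas at 1 atm. For this step the calculation gives a reaction energy of 1.5 kcal/mol in electronic energy and of 3.8 kcal/mol in free energy: its correction is +2.3 kcal/mol. +1.6 kcal/mol is the entropy term by itself: with the count of molecules unchanged, translation carries over and rotation nearly so; zero-point energy and thermal enthalpy make up the other +0.7 kcal/mol of the correction. Over all 14,077 computed steps in which one molecule becomes another, whatever their class, none larger than 26 non-hydrogen atoms, 0.0 kcal/mol is the median correction, and from -1.7 kcal/mol to +2.8 kcal/mol lie four in five; without a class to go by, the estimate is the electronic reaction energy itself, give or take 2.8 kcal/mol. Among 71 counted steps of this class the median correction is +1.2 kcal/mol; +0.7 kcal/mol to +2.0 kcal/mol holds four in five; the step told here stands over that range. The reaction energy in free energy of a further step of this class is estimated by its electronic reaction energy plus 1.2 kcal/mol, the margin being 0.8 kcal/mol, as far as that range reaches from the median; the two margins come from how far the corrections scatter; the error of the level itself is in neither. Worked on this step, the rule by the count of molecules keeps 1.5 kcal/mol; computed: 3.8 kcal/mol; 2.3 kcal/mol apart, inside the count's margin of 2.8 kcal/mol. With the class's median instead, 1.5 kcal/mol plus 1.2 kcal/mol makes 2.7 kcal/mol, 1.1 kcal/mol away from the computed 3.8 kcal/mol, outside the class's margin of 0.8 kcal/mol; on this step the class's rule is the closer of the two.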